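`O=C1Nc2ccc([C:3](CCl)=[O:4])cc2/C1=C/c1cnc[nH]1.[RuH:5]<-1<-2<-3<-4<-56(<-[c]7([cH]5[c]1([cH]4[c]3([cH]27)C)C)C)<-[NH2:1]CC[N]6S(=O)(C)=O`

What stays the same on both sides of the step is the best place to start with your question of how this ketone takes up its hydrogens: the oxindole core, the alkene that joins it to an imidazole ring, the chloromethyl group on C3, and the ring ligand on Ru5. Here is the step, a ketone on an oxindole beside a ruthenium hydride catalyst: `O=C1Nc2ccc([C:3](CCl)=[O:4])cc2/C1=C/c1cnc[nH]1.[RuH:5]<-1<-2<-3<-4<-56(<-[c]7([cH]5[c]1([cH]4[c]3([cH]27)C)C)C)<-[NH2:1]CC[N]6S(=O)(C)=O>>O=C1Nc2ccc([C@@H:3](CCl)[OH:4])cc2/C1=C/c1cnc[nH]1.[Ru:5]1<-2<-3<-4<-5<-6([N](CC[NH:1]1)S(=O)(=O)C)<-[cH]1[c]6([cH]2[c]3([cH]4[c]15C)C)C`. Both energies and geometries stem from a neural network potential, OrbMol v2. An arrow in the drawing marks a ligand atom that lends electrons to the metal, and arrows from neighbouring carbons stand for one side-on hold. The ligands on Ru5 at the start include mesitylene and a mesylated ethylenediamine. The sulfonyl group sits on the nitrogen of the diamine that is unlabelled, and N1 is the nitrogen that carries hydrogen. Ru5 holds H5 and N1, N1 holds H1, and C3 holds O4 along with the benzene ring of the oxindole, a ring fused to a five-membered lactam. The step is a transfer of two hydrogens, one from ruthenium and one from nitrogen, to a carbonyl group. By the drawing, C3-H5 and O4-H1 form, and Ru5-H5 and N1-H1 break. The drawing ends with a secondary alcohol at C3, which keeps its chloromethyl group, and with Ru5 still bonded to N1.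

Now for what the drawing leaves open. Do the partners stay apart, or do they lie together? Which way does the ketone lie against the metal complex? Does one hydrogen run ahead of the other? Take the partners first. At the start and at the end the two drawn molecules lie together as a single complex. In the arrangement computed, the aromatic ring on C3 faces the ring ligand of Ru5. No bond lengths are given for the start and the end, as too few were checked.

The saddle point holds the answer to your question. The hydride still bridges metal and carbon at the transition state, nearer to carbon, while the proton is on the move. Follow H5 first: at the transition state Ru5-H5 is 2.01 Å, and C3-H5 is 1.21 Å at the saddle. Then follow H1: at the saddle point N1-H1 is 1.19 Å, and O4-H1 reads 1.30 Å at the saddle. O4-C3 stands at 1.33 Å in the transition structure, and Ru5-N1 is 2.08 Å at the saddle point. The angles at the travelling hydrogens complete the picture: the angle Ru5-H5-C3 measures 142° at the transition state, and the angle N1-H1-O4 measures 168° at the saddle point. Is there a stop on the way? A stop on the way, at an ion pair in which only the hydride has moved, is not ruled out by this method, and it would mean a second saddle point.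

What does the step cost? OrbMol v2 imitates ωB97M-V/def2-TZVPD, and a small network taught at that level on similar steps corrected its electronic energies. The electronic energies contain no zero-point energy, while a hydrogen moves in this step. Barriers count from the first minimum, in gas-phase electronic energy. Going forward, the step climbs over a barrier that comes to 18.0 kcal/mol. The start is one located arrangement of the partners, in one conformer, which need not be the lowest. The second minimum sits 4.9 kcal/mol below the first, and this step carries a barrier of 22.9 kcal/mol for the way back. This is one step of the cycle, from a complex treated as already formed.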